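`COC(OC)[CH2:8][CH2:4][Se@:7](C)=[O:2]`

Here are the bonds to watch, H8-O2, H8-C8 and C4-Se7, in the reaction as drawn: `COC(OC)[CH2:8][CH2:4][Se@:7](C)=[O:2]>>COC(OC)[CH:8]=[CH2:4].C[Se:7][OH:2]`. As drawn, from left to right, this step is a selenoxide syn elimination. What is the reactant, `COC([CH2:8][CH2:4][Se@:7](C)=[O:2])OC`? C8 and C4 are neighbouring carbons, and C4 is a methylene bonded to Se7. Se7 carries a methyl group and O2, the oxygen drawn with a double bond, and Se7 is drawn as a stereocentre. C8 bears H8, one further hydrogen and a carbon with two methoxy groups. Which bonds are new, and which are gone? H8 passes from C8 to O2, a new H8-O2 bond forms, H8-C8 breaks, and C4-Se7 breaks as well. What stands on the right? Two separate molecules. One is `[CH2:4]=[CH:8]C(OC)OC`, an alkene in which C8-C4 rises to a double bond, with C4 as its methylene end and the carbon with the two methoxy groups on C8. The other is `C[Se:7][OH:2]`, where Se7 has a methyl group and a single bond to O2, and O2 bears the former H8. One set of geometries, optimised at B3LYP-D3(BJ)/def2-SVP, serves both levels; reaction energies are differences between the separate, relaxed molecules of the two sides; the energies are electronic, in the gas phase. This step's reaction energy reads -2.0 kcal/mol at B3LYP/def2-SVP and 5.7 kcal/mol at B3LYP-D3(BJ)/def2-SVP, a shift of +7.7 kcal/mol; the reaction energy's sign turns between the two levels. Within the class, over 99 counted steps, the median shift is +8.2 kcal/mol and eight of ten fall between +6.4 kcal/mol and +11.7 kcal/mol; this step, one of those counted, lies inside that span. On a further step of the class, its reaction energy at B3LYP/def2-SVP plus 8.2 kcal/mol stands for the one at B3LYP-D3(BJ)/def2-SVP, allowing 3.5 kcal/mol, that span's farthest reach from its median; it is the shift's spread that the margin measures: how near either level comes to the true value is another matter. Worked on this step, -2.0 kcal/mol plus 8.2 kcal/mol makes 6.2 kcal/mol; at B3LYP-D3(BJ)/def2-SVP the calculation gives 5.7 kcal/mol; the difference, 0.5 kcal/mol, is inside the margin.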